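Let us begin with what sits on the reacting atoms. On the left of the board we have `C[CH:7]=[C:4]=O`. C7 carries a methyl group and a hydrogen and is doubly bonded to C4, and C4 in turn is doubly bonded to an oxygen. On the right we have `[O:3]=[CH:1]C1OCCO1`. Its aldehyde carbon C1 carries a hydrogen and a ring and is doubly bonded to O3. That ring has five members, two of them oxygens, and it is attached through the carbon between those oxygens.

Now the bonds. C7-C1 and C4-O3 form, and C7-C4 and C1-O3 each drop to a single bond. Reading round the new ring in `C[C@@H:7]1[C:4](=O)[O:3][C@@H:1]1C1OCCO1`, we meet C7, C4, O3 and C1. C4 keeps the oxygen it brought from the ketene, now as a carbonyl.

A forecaster with only these drawings would start from the atoms that must pair up. The forecaster reasoned that C4 would be strongly electrophilic and that O3 would be the best nucleophilic site in its molecule. The forecaster judged the pairing of C7 with C1 to be weaker, and it expected C4-O3 to change first. The forecaster pictured a path in two stages, with the second bond closing in a continuous descent. It expected the transition state to be central on the path. The forecaster reasoned that the methyl group on C7 and the oxygens of the ring on C1 would roughly cancel in their effects. It expected the usual barrier of an uncatalysed ketene-carbonyl cycloaddition, since no acid would activate the carbonyl.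

Before we walk the path, we fix our terms. What follows is electronic energy at B3LYP-D3(BJ)/def2-SVP in the gas phase wherever nothing else is named, with each barrier counted from the complex of the two partners. One word on the bonds as well: by bond order is meant the Wiberg bond order in the IAO basis.

We start near the reactant end, and our eye goes to the two distances C7-C1 and C4-O3. 3% into the stretch of the path in which the bonds change, the electronic energy at B3LYP-D3(BJ)/def2-SVP in the gas phase stands at 12.9 kcal/mol above the complex of the two partners; C7-C1 is 2.51 Å long (bond order 0.07), C4-O3 is 2.35 Å long (0.06).

How high is the top of the path? For the summit, the calculation gives a barrier of 23.7 kcal/mol in electronic energy above the complex of the two partners at B3LYP-D3(BJ)/def2-SVP in the gas phase. Beside it we set a barrier of 25.5 kcal/mol in electronic energy above the complex of the two partners at ωB97M-V/def2-TZVP//B3LYP-D3(BJ)/def2-SVP in the gas phase. On the height, the blind forecast of 30.0 kcal/mol for the barrier in electronic energy above the complex of the two partners at B3LYP-D3(BJ)/def2-SVP in the gas phase was 6.3 kcal/mol too high.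

Where along the path does that summit lie? The transition state comes at 35% of the stretch of the path in which the bonds change. As for its position, the blind forecast that the transition state would be central does not hold: judged by how far the bond changes have come, the transition state is early.

Do the two new bonds change together, or one after the other? Let us look at each of them at the summit and then at its midpoint. C7-C1 and C4-O3 are about equally far along at the transition state. C7-C1 reaches half of its change at 45% of the stretch of the path in which the bonds change, and C4-O3 reaches half of its change at 45% of that stretch. The blind forecast that C4-O3 would change before C7-C1 along the path stays open: the calculation does not settle it.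

Toward the product end, we return to the same two distances, C7-C1 and C4-O3. 75% into the stretch of the path in which the bonds change, the electronic energy at B3LYP-D3(BJ)/def2-SVP in the gas phase stands at 3.3 kcal/mol below the complex of the two partners; C7-C1 is 1.78 Å long (bond order 0.84), C4-O3 is 1.44 Å long (0.90).

That leaves the overall shape of the path, from one end to the other. Here the blind forecast that the path would run in two stages does not hold: the path runs in one stage.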